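I need the bonds that are made and broken, and I read them off the drawing: `CC(C)N(C(C)C)C(=O)/[CH:6]=[CH:8]/C=C(/CCC=C(C)C)C.C1[CH:4]=[CH:3][CH:9]=[CH:7]1.C(F)(c1cc(cc(NC(Nc2cc(cc(c2)C(F)(F)F)C(F)(F)F)=S)c1)C(F)(F)F)(F)F>>O=C([C@@H:6]1[C@H:8]([C@@H:7]2[CH:9]=[CH:3][C@H:4]1C2)/C=C(\C)CCC=C(C)C)N(C(C)C)C(C)C.FC(c1cc(NC(Nc2cc(C(F)(F)F)cc(c2)C(F)(F)F)=S)cc(C(F)(F)F)c1)(F)F`. C8-C7 forms. C6-C4 forms. No bond breaks. The C8-C6 double bond becomes a single bond. On the ring, C7-C9 becomes single, C3-C4 becomes a single bond, and C9-C3 becomes a double bond.

In kind, the step is a Diels-Alder reaction of an unsaturated carbonyl compound with a thiourea beside it.

Now the groups. C6 carries the amide carbonyl, and the amide nitrogen carries two isopropyl groups. C8 carries the rest of the chain: another double bond with a methyl group on it, then two methylene groups, then a terminal double bond with two methyl groups on its far carbon. Those chain double bonds appear unchanged in the product. C7 and C4 are the ring carbons on either side of the ring methylene. In the product that methylene bridges C4 and C7. The new ring runs C8, C6, C4, C3, C9, C7. The diaryl thiourea stands on both sides of the drawing as the same molecule. Each of its nitrogens carries a hydrogen and an aryl ring with two trifluoromethyl groups. What it does here I leave open.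

The two ends of the C8-C6 double bond carry different groups. C8 meets C7, and C6 meets C4. Do the new bonds have the same length at the saddle point? If they differ, which one is shorter? How much double-bond character remains in the reacting bonds there? I take these one at a time.

That settles the geometry. What is the barrier?

OrbMol v2 (a neural network potential) yielded both energies and geometries. The potential stands in for ωB97M-V with def2-TZVPD. A small network trained on related steps at the potential's target DFT level corrected geometries and energies alike. For the energies, barriers are counted from the minimum on the reactant side, in gas-phase electronic energy; at the start of the path the molecules form a single complex.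

Lengths come next. C8-C7 in the transition structure, 2.08 Å, is shorter than C6-C4, 2.29 Å. Beside that picture I set the product, with a C8-C7 distance of 1.57 Å at the path's end and a C6-C4 distance of 1.58 Å at the product end.

Now I turn to the bonding, and Wiberg bond orders stem from GFN2-xTB. The new bonds at the saddle point show a C8-C7 bond order of 0.38 in the transition structure and a C6-C4 bond order of 0.28. The substrate's reacting double bond has a C8-C6 bond order of 1.38. On the ring I note a C7-C9 bond order of 1.42, a C9-C3 bond order of 1.41 and a C3-C4 bond order of 1.48.

I write down a barrier of 20.3 kcal/mol. Where does the step finish? For the whole step I note a -15.7 kcal/mol reaction energy between the minima at either end, the products lying together as one complex. The barrier starts from a single arrangement and conformer of the partners, and a lower one is not ruled out. A hydrogen bond that is not drawn joins a hydrogen on nitrogen of the diaryl thiourea to a carbonyl oxygen at all three points. The drawing leaves out a hydrogen bond from another hydrogen on nitrogen of the diaryl thiourea to a carbonyl oxygen, present at all three points. The carbonyl group on the alkene lies under the diene (endo), and the other approach is not told here.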